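The reactant `N#CCC[S:4][O:1][CH2:2][C:6]#[CH:5]` has a sulfur atom, S4, that carries a cyanoethyl chain on one side and the oxygen O1 on the other. Two methylene groups lie between S4 and the cyano group. O1 is bonded to the methylene carbon C2, and C2 is joined to the alkyne carbon C6, whose triple bond ends at the terminal carbon C5. The reaction as drawn is `N#CCC[S:4][O:1][CH2:2][C:6]#[CH:5]>>N#CCC[S@:4]([CH:5]=[C:6]=[CH2:2])=[O:1]`. As drawn, from left to right, this step is a [2,3]-sigmatropic rearrangement of a propargylic sulfenate to an allenyl sulfoxide. C5-S4 forms and C2-O1 breaks. In the product O1 remains on S4 as the sulfoxide oxygen, and C5, C6 and C2 make up the allene chain on S4. At the transition state the reacting atoms form a ring of five atoms.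

From the structures one would expect the sulfur lone pair to reach the alkyne terminus C5 easily. The forecaster reasoned that the strong sulfur-oxygen double bond of the sulfoxide should supply a large driving force. It concluded that the long carbon-sulfur bond and this driving force should hold the barrier down. The forecaster expected C5-S4 to form while C2-O1 was still largely intact, so the carbon-sulfur bond should change first. The forecaster argued that a strongly exothermic step should reach its transition state early, with a geometry closer to the sulfenate than to the allenyl sulfoxide. The forecaster expected one transition state with no intermediate, so the path should run in one continuous stage.

The path can now be followed from the reactant end. Unless something else is named, an energy here is an electronic energy at B3LYP-D3(BJ)/def2-SVP in the gas phase, and a barrier is counted from the minimum at the reactant end of the path. By bond order is meant the Wiberg bond order in the IAO basis, by charge the IAO charge. For C5-S4 and C2-O1, at 26% of the stretch of the path in which the bonds change the electronic energy at B3LYP-D3(BJ)/def2-SVP in the gas phase is 17.6 kcal/mol above the minimum at the reactant end of the path, with C5-S4 at 2.52 Å (bond order 0.19), C2-O1 at 1.56 Å (0.80).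

Where does the transition state lie? The transition state comes at 43% of the stretch of the path in which the bonds change. The blind forecast that the transition state would be early does not hold: judged by how far the bond changes have come at the transition state, 47% on average (under 40% early, over 60% late), the transition state is central; the per cent of the stretch says where it lies on the way, which is another measure.

How high does the transition state stand? The calculation gives a barrier of 23.9 kcal/mol in electronic energy above the minimum at the reactant end of the path at ωB97M-V/def2-TZVP//B3LYP-D3(BJ)/def2-SVP in the gas phase. Beside it stands a barrier of 22.0 kcal/mol in electronic energy above the minimum at the reactant end of the path at B3LYP-D3(BJ)/def2-SVP in the gas phase. The blind forecast of 22.0 kcal/mol for the barrier in electronic energy above the minimum at the reactant end of the path at B3LYP-D3(BJ)/def2-SVP in the gas phase was exactly right, which counts as a hit.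

How far along are C2-O1 and C5-S4 at the transition state? C2-O1 and C5-S4 are about equally far along at the transition state. C5-S4 is half changed at 46% of the stretch of the path in which the bonds change, and C2-O1 is half changed at 44% of that stretch. Concerning the sequence, the blind forecast that C5-S4 would change before C2-O1 along the path stays open: the calculation does not settle it.

Looking again at C5-S4 and C2-O1, at 74% of the stretch of the path in which the bonds change the electronic energy at B3LYP-D3(BJ)/def2-SVP in the gas phase is 14.2 kcal/mol above the minimum at the reactant end of the path, with C5-S4 at 1.98 Å (bond order 0.69), C2-O1 at 2.35 Å (0.14). At 74% of that stretch the path is not yet at its end: the energy there lies 10.9 kcal/mol above the minimum at the product end of the path. The calculation finds a reaction energy in electronic energy between the minima at the two ends of the path at B3LYP-D3(BJ)/def2-SVP in the gas phase that comes to 3.3 kcal/mol. The blind forecast that the path would run in one stage holds: along the path the bonds change in one stage. The def2-SVP basis is too small for the bonds of oxidised sulfur. With the geometries unchanged, a better level, ωB97M-V/def2-TZVP, gives this step a reaction energy of -4.8 kcal/mol. In electronic energy the step is therefore downhill, not uphill.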